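The groups at the reacting atoms can be read off the drawn reaction, `N#CC[N:3]=[N+:1]=[N-:8].CCOC(=O)[C:7]#[CH:9]>>CCOC(=O)[c:7]1[n:3](CC#N)[n:1][n:8][cH:9]1`. As drawn, from left to right, this step is a 1,3-dipolar cycloaddition of an azide to an alkyne. The left-hand molecule is an azide, a chain of three nitrogen atoms in the order N3, N1, N8. N3 carries a methylene group, and that methylene group carries a cyano group. N1, the middle atom, has a formal positive charge; N8, the end atom, has a formal negative charge and bears no substituent. The right-hand molecule is an alkyne with the triple bond C7-C9. C7 carries the carbonyl carbon of an ethyl ester group and C9 carries a hydrogen atom, so the alkyne is terminal. Two bonds form in this step, each between an end of the azide chain and an end of the alkyne: N3-C7 joins the substituted nitrogen to the carbon with the ester group, and N8-C9 joins the unsubstituted nitrogen to the carbon with the hydrogen. N1-N8 is drawn as a double bond in the azide and C7-C9 as a triple bond in the alkyne; both atom pairs stay bonded in the product. The product has a new five-membered ring of three nitrogen atoms and two carbon atoms, drawn with no formal charges. In it the methylene group on N3 and the ester group on C7 stand on neighbouring ring atoms, and C9 keeps its hydrogen. The cyano group and the ester group are drawn unchanged on both sides. Both barriers are electronic energies in the gas phase, counted from the separated molecules, on geometries from B3LYP-D3(BJ)/def2-SVP. -6.9 kcal/mol: by so much this step's barrier moves from B3LYP/def2-SVP, 16.1 kcal/mol, to B3LYP-D3(BJ)/def2-SVP, 9.2 kcal/mol. Its class, 131 steps computed alike, has a median of -6.6 kcal/mol for that change, with eight of ten from -8.0 kcal/mol to -5.2 kcal/mol: this step lies inside that span. The barrier at B3LYP/def2-SVP with the class's median added came within 1.4 kcal/mol of the barrier at B3LYP-D3(BJ)/def2-SVP in eight of ten or more of these steps: allow for as much on a next step of the class. This step's own sum, 9.5 kcal/mol, misses its barrier at B3LYP-D3(BJ)/def2-SVP by 0.3 kcal/mol: within the allowance; with nothing added the two barriers lie 6.9 kcal/mol apart; this step is one of the 131 steps counted.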